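Bonds to make and break, by label, in `C/[CH:8]=[CH:6]/[CH-:5][N+:9]#[C:1]C(F)F>>C[C@H:8]1[CH:6]=[CH:5][N:9]=[C:1]1C(F)F`: C1-C8 forms, and no pair of bonded atoms comes apart. The step drawn here, read from left to right, is a 1,5-electrocyclisation of a C-vinyl nitrile ylide.

The reactant is an open chain, neutral overall, with a formal negative charge on C5 and a formal positive charge on N9. C8 carries a methyl group and one hydrogen and is double-bonded to C6, with the methyl group and C5 drawn trans across that double bond. C5 bears one hydrogen and is bonded to N9, which is triple-bonded to C1, and C1 carries the difluoromethyl group. The product is an uncharged five-membered ring of four carbons and one nitrogen. On that side, C6-C8 drops to a single bond and C5-C6 rises to a double bond, while N9 and C1 are joined by a double bond. C8 is a stereocentre, drawn as one configuration.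

A reaction energy is the difference between the reactant and the product, each at its lowest located minimum; the energies are electronic, in the gas phase; the two levels differ in how the energy is computed, not in the structures: the geometries are those of B3LYP-D3(BJ)/def2-SVP. From M06-2X/def2-TZVP to ωB97M-V/def2-TZVP this step's reaction energy goes from -45.0 kcal/mol to -48.8 kcal/mol: the reaction energy shifts by -3.8 kcal/mol. Within the class, over 145 counted steps, shifts run from -4.3 kcal/mol to -3.1 kcal/mol in eight cases of ten, with a median of -3.9 kcal/mol; among those counted, this step lies inside that span. With a further step of this class in hand, its reaction energy at M06-2X/def2-TZVP less 3.9 kcal/mol stands for the one at ωB97M-V/def2-TZVP, with a margin of 0.8 kcal/mol (how far that span reaches from its median); such a margin covers the move from one level to the other and says nothing of the error left at the second. Applied to this step, the rule turns -45.0 kcal/mol into -48.9 kcal/mol (less 3.9 kcal/mol); the calculation at ωB97M-V/def2-TZVP has -48.8 kcal/mol, 0.1 kcal/mol away, inside the margin; taken over unchanged, the value at M06-2X/def2-TZVP would lie 3.8 kcal/mol from the one at ωB97M-V/def2-TZVP.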